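`[CuH:1]<-1<-2(<-[P:4](c3ccccc3[P]2(C)C)(C)C)<-[CH2:5]=[CH:2]1C(=O)N1CCc2ccccc21`

Next to the copper sit the hydride H1, the phosphorus atoms of a single chelate, among them P4, and the alkene C2-C5, whose carbon C2 carries an amide carbonyl; the amide nitrogen belongs to a ring fused to benzene. The case under discussion is this step: `[CuH:1]<-1<-2(<-[P:4](c3ccccc3[P]2(C)C)(C)C)<-[CH2:5]=[CH:2]1C(=O)N1CCc2ccccc21>>[Cu:1]<-1(<-[P](c2c([P:4]1(C)C)cccc2)(C)C)[C@@H:2](C(N1CCc2c1cccc2)=O)[CH3:5]`. The ligands on Cu1 at the start include bis(dimethylphosphino)benzene. Arrows in the drawing mark ligand atoms that lend electrons to the metal, and arrows from neighbouring carbons stand for one side-on hold. What happens here is the shift of a hydride from copper to the end carbon of a bound alkene. By the drawing, C5-H1 forms, and Cu1-H1 and Cu1-C5 break. The chelate stays on copper across the drawing, and the amide keeps its place on C2. This is one step of the cycle, from a complex taken as already formed. The drawing still leaves questions open. Which carbon of the alkene receives the hydride? The direction of addition was set by the drawing and not found by the calculation, and the direction with Cu1 on C5 is not part of this account. Does another group of the molecule compete for the hydride? Whether the hydride would take another group of the molecule first was not examined. A neural network potential named OrbMol v2 produced both energies and geometries; OrbMol v2 imitates ωB97M-V/def2-TZVPD, and a small network trained at that level on like steps corrected both geometries and energies. Which spin state do the structures carry? The complex was treated as a singlet throughout. Does the hydride leave copper before it reaches C5? Cu1-H1 is 1.56 Å in the first minimum and 1.57 Å at the saddle. At the saddle point C5-H1 is 1.76 Å, in the second minimum 1.09 Å. Does C5 let go of the metal early? At the transition state Cu1-C5 stands at 2.08 Å; it is 2.10 Å in the first minimum and 2.97 Å in the second minimum. What becomes of the alkene as it takes up the hydride? C2-C5 is 1.38 Å in the first minimum, 1.42 Å at the transition state and 1.52 Å in the second minimum. The end of the step is a copper alkyl, with C2 bonded to Cu1 and C5 now part of a methyl group. Cu1-C2 is 2.03 Å in the second minimum. Does the chelate stay in place? Cu1-P4 is 2.29 Å in the transition state and 2.33 Å in the second minimum. How steep is the path, and where does it end? Barriers count from the starting minimum, in gas-phase electronic energy. The forward path passes over a 4.1 kcal/mol barrier. The path was followed from a single starting conformer. Counted from the start, the final form is 20.3 kcal/mol lower. The second minimum faces a return barrier of 24.4 kcal/mol. Zero-point energy is left out of the electronic energies, while a hydrogen moves in this step.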